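The drawn structures set out the case: `[c:1]1(C)[n:7][n:8][c:5](-c2ccc(cc2)C(Nc2nc(N3CCN(C)CC3)nc(C)n2)=O)[n:11][n:2]1.[CH2:10]=[CH:9]OC>>c1cc(ccc1C(Nc1nc(nc(n1)C)N1CCN(C)CC1)=O)[C@@:5]12[CH2:10][C@@H:9]([C@@:1]([N:7]=[N:8]1)([N:2]=[N:11]2)C)OC`. The reaction is a cycloaddition of an alkene to a tetrazine, as far as the bicycle that still holds nitrogen.

The substrate holds a six-membered ring with four nitrogen atoms and two carbon atoms. In that ring C1 bears a methyl group, while C5 bears an aryl ring that carries an amide. In the methyl vinyl ether, C9 bears the methoxy group and C10 is the methylene end. Two new bonds form, C5-C10 and C1-C9. C10-C9 turns into a single bond in the product, and N7-N8 and N11-N2 rise to double bonds there.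

The forecaster was given the structures, the bonds that change, the method and what was asked, and no number. The forecaster reasoned that the ring nitrogens would lower the acceptor orbital of the ring. It reasoned that the methoxy group would raise the donor orbital of the alkene. It expected the methyl and aryl substituents on the ring carbons to slow the step. The methoxy group should make C10 the nucleophilic end of the alkene. C5 should be the more electrophilic ring carbon because its aryl ring bears an electron-withdrawing amide. The forecaster thought that the methyl group would slightly deactivate C1. The forecaster judged C1 and C9 to be the harder pair to join because both carry substituents. C5-C10 should therefore be the shorter of the two forming bonds at the saddle point. The forecaster assumed that stacking and dispersion contacts would hold the partners together below their separated state. It reasoned that the gas phase would offer no stabilization of the polar transition state. Both points should raise the barrier counted from the associated partners.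

A neural network potential named OrbMol v2 provided both energies and geometries. The potential mimics ωB97M-V/def2-TZVPD. Geometries and energies both carry a correction from a small network taught on like steps at the potential's target DFT level. The measure is gas-phase electronic energy, from the complex of the two partners.

The two sides of the step are separated by a -10.0 kcal/mol reaction energy, from start to end of the path. The step has a 22.2 kcal/mol barrier, and the blind forecast of 18.0 kcal/mol for the barrier turned out 4.2 kcal/mol too low. Just one starting arrangement and conformer of the partners was followed.

GFN2-xTB yielded charges and Wiberg bond orders. The two forming bonds show a C5-C10 bond order of 0.41 at the saddle point and a C1-C9 bond order of 0.26. The alkene carbons have a C10-C9 bond order of 1.43. The ring nitrogens have an N7-N8 bond order of 1.56 and an N11-N2 bond order of 1.54. Between the partners, the methyl vinyl ether has given up electron density at the saddle point, and the substrate has taken up electron density at the saddle point.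

The new bonds of the bicycle appear with C5-C10 of length 1.55 Å in the path's last minimum and C1-C9 measuring 1.56 Å in the path's last minimum. Of the same two bonds, the computed structure has C5-C10 measuring 2.00 Å in the transition state, and the forecast of 2.07 Å for C5-C10 proved 0.07 Å too long. The second new bond appears with a C1-C9 distance of 2.20 Å in the transition structure; the guess of 2.43 Å for C1-C9 proved 0.23 Å too long.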